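Start with what is drawn in `C[N:8](C)[C:2](=[O:9])[C:3](C)(C)[C:6]#N`. The carbonyl carbon C2 carries the oxygen O9 and the dimethylamide nitrogen N8, and next to it sits C3, a carbon with two methyl groups and a cyano group, whose carbon is C6. The reaction as drawn is `C[N:8](C)[C:2](=[O:9])[C:3](C)(C)[C:6]#N>>C[C:3](C)=[C:2]=[O:9].C[N:8](C)[C:6]#N`. One molecule goes in and two come out. Reading the two sides against each other, the nitrogen N8 ends up on the cyano carbon C6. N8-C6 forms, C3-C6 and N8-C2 break, and C3-C2 rises to a double bond. At the saddle point, four of the five labelled atoms form a ring, and the C2-O9 bond, which is drawn double on both sides and changes only in its computed order, lies outside it.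

The saddle point and the minima on both sides were optimised at B3LYP-D3(BJ)/def2-SVP in gas phase, and the other levels here are single points on those structures. A chemist thinking of using this fragmentation has plain questions. How high is the climb, what separates the two ends of the path, and how far does each number differ from level to level?

Energies are given in electronic energy at B3LYP-D3(BJ)/def2-SVP in the gas phase, unless something else is named, and a barrier is counted from the minimum at the reactant end of the path. On its own structures, the step carries a barrier in electronic energy above the minimum at the reactant end of the path at B3LYP-D3(BJ)/def2-SVP in the gas phase that comes to 81.1 kcal/mol. Between its two ends stands a reaction energy in electronic energy between the minima at the two ends of the path at B3LYP-D3(BJ)/def2-SVP in the gas phase that comes to 37.1 kcal/mol.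

Now M06-2X/def2-TZVP. This single point gives the step a barrier in electronic energy above the minimum at the reactant end of the path at M06-2X/def2-TZVP//B3LYP-D3(BJ)/def2-SVP in the gas phase that comes to 84.4 kcal/mol. For the two ends it gives a reaction energy in electronic energy between the minima at the two ends of the path at M06-2X/def2-TZVP//B3LYP-D3(BJ)/def2-SVP in the gas phase that comes to 38.1 kcal/mol. Set against B3LYP-D3(BJ)/def2-SVP, M06-2X/def2-TZVP//B3LYP-D3(BJ)/def2-SVP raises the barrier, counted from the minimum at the reactant end of the path, by 3.3 kcal/mol, both in electronic energy in the gas phase.

Then comes ωB97M-V/def2-TZVP, again on the same structures. Here the step carries a barrier in electronic energy above the minimum at the reactant end of the path at ωB97M-V/def2-TZVP//B3LYP-D3(BJ)/def2-SVP in the gas phase that comes to 84.5 kcal/mol. The two ends are separated by a reaction energy in electronic energy between the minima at the two ends of the path at ωB97M-V/def2-TZVP//B3LYP-D3(BJ)/def2-SVP in the gas phase that comes to 39.2 kcal/mol. Set against B3LYP-D3(BJ)/def2-SVP, ωB97M-V/def2-TZVP//B3LYP-D3(BJ)/def2-SVP raises the barrier, counted from the minimum at the reactant end of the path, by 3.4 kcal/mol, both in electronic energy in the gas phase.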